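Which bonds have to be made and broken, and between which labelled atoms, when `C[CH:7]=[C:5]=O.C1COC([CH:9]=[O:8])O1>>C[C@H:7]1[C:5](=O)[O:8][C@@H:9]1C1OCCO1` is read from left to right?

As drawn, from left to right, this step is a [2+2] cycloaddition of a ketene with a carbonyl compound to a beta-lactone.

Two bonds have to be made, C7-C9 and C5-O8. Neither of the two bonds that change their order breaks outright: C7-C5 drops to a single bond, and C9-O8 drops to a single bond. In the ketene `C[CH:7]=[C:5]=O`, C5 is the central carbon of the two adjacent double bonds, and C7 is the end carbon that carries the methyl group. The carbonyl compound `C1COC([CH:9]=[O:8])O1` is an aldehyde, with C9 as its carbonyl carbon and O8 as its carbonyl oxygen. A dioxolane ring, which has five ring atoms, stands on C9; it is attached through the ring carbon lying between its two oxygen atoms. The product `C[C@H:7]1[C:5](=O)[O:8][C@@H:9]1C1OCCO1` is a single molecule, in which C7, C5, O8 and C9 make up a four-membered ring. In that ring, C5 is the carbonyl carbon of the cyclic ester and O8 is the ring oxygen. The methyl group and the dioxolane ring now stand on adjacent ring atoms, C7 and C9. Both of these atoms are drawn as stereocentres with a defined configuration in the product, while the drawings of the reactants carry no stereo marks.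

The level is B3LYP-D3(BJ)/def2-SVP in the gas phase, for geometries and harmonic frequencies too; each reaction energy is the difference between the separate, relaxed molecules of the two sides: what the product side has, less what the reactant side has; the class is one in which two molecules become one. The electronic reaction energy of this step, -40.3 kcal/mol, becomes -35.2 kcal/mol with zero-point energy: the correction amounts to +5.1 kcal/mol. Zero-point energy is what vibrations hold even at absolute zero; where two molecules join, part of their translation and rotation turns into new vibrations, which add to the product side's zero-point energy. For the 22,029 computed steps of whatever class in which two molecules become one, the largest with 28 non-hydrogen atoms, the middle one of the corrections is +4.5 kcal/mol; four in five stay between +3.4 kcal/mol and +5.6 kcal/mol; for a step whose class is not counted, that gives: electronic reaction energy plus 4.5 kcal/mol, margin 1.1 kcal/mol. That margin comes from the classes counted, most of them cycloadditions, and holds less often outside them. Among 383 counted steps of this class the median correction is +4.8 kcal/mol; +4.2 kcal/mol to +5.2 kcal/mol holds four in five; this step lies inside that range. For a further step of the class: add 4.8 kcal/mol to its electronic reaction energy to obtain the one with zero-point energy; margin 0.6 kcal/mol (how far that range reaches from its median); neither margin says how accurate a reaction energy is at this level: each measures the spread of the correction. For this step the count of molecules alone leads to -35.8 kcal/mol, the calculation to -35.2 kcal/mol: a gap of 0.6 kcal/mol, inside the count's margin of 1.1 kcal/mol. By the class's median, -40.3 kcal/mol plus 4.8 kcal/mol, the estimate for this step is -35.5 kcal/mol: a gap of 0.3 kcal/mol to the computed -35.2 kcal/mol, inside the class's margin of 0.6 kcal/mol; of the two the class's rule lands nearer.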